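`N#C[C:8]([O:2][C:3](N)=O)=[CH2:9]`

The ring of four reacting atoms at the saddle point, C8, O2, C3 and C9, belongs to the step `N#C[C:8]([O:2][C:3](N)=O)=[CH2:9]>>N#C[C:8](=[O:2])[CH2:9][C:3](N)=O`. This step is classed by the bonds that change in it: a carbon-carbon bond forms, a carbon-oxygen bond breaks, a carbon-oxygen single bond becomes a double bond and a carbon-carbon double bond becomes a single bond; the other members are steps that start from one molecule, taken from a public data set and computed anew, that share this pattern. The sorting looks at the changing bonds and at which of them share an atom, at nothing beyond in the molecule; the members hold up to 10 non-hydrogen atoms. The reactant is a carbamate ester of an enol. C8 carries the cyano group, stands in a double bond to the methylene end C9 and is joined through O2 to the carbonyl carbon C3. C3 bears, besides O2, its own carbonyl oxygen and an amino group; C9 bears two hydrogens. The atoms C9, C8, O2 and C3 form an open chain in the reactant, and its two ends, C9 and C3, share no bond. In the step, the new bond C9-C3 forms between these two ends and C3-O2 breaks. C8-O2 rises to a double bond, and C9-C8 drops to a single bond. The product is a ketone at C8, with the cyano group and C9 as its two carbon neighbours, and C3 is now the carbon of a primary amide, bonded to C9 in place of O2. In this class one molecule passes through the saddle point; its barriers here are measured from the minimum at the reactant end of the path, at B3LYP-D3(BJ)/def2-SVP, gas phase, on that level's own geometries and harmonic frequencies. At absolute zero the vibrations still hold energy, the zero-point energy; its change up to the saddle point corrects the electronic barrier. This step's barrier goes from 59.2 kcal/mol in electronic energy to 57.0 kcal/mol with zero-point energy: by -2.2 kcal/mol. In the 79 steps counted for this class the median correction is -2.3 kcal/mol, four in five from -3.1 kcal/mol to -1.4 kcal/mol; this step's correction lies inside that range. Taking 2.3 kcal/mol off the electronic barrier of each of these steps gave the one with zero-point energy to within 0.9 kcal/mol in at least four cases in five: the margin to keep. For this step the median correction gives 56.9 kcal/mol, the computed barrier 57.0 kcal/mol: a gap of 0.1 kcal/mol, inside the margin.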